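What is the barrier of the step `O=[C:6]=[C:1](F)F.CN(C)C(=O)[C:2]#[CH:3]>>CN(C)C(=O)[C:2]1=[CH:3][C:1](F)(F)[C:6]1=O`, when one saddle point can be quoted as several numbers?

C1-C3 and C6-C2 are the two new bonds to be made. C1-C6, drawn double in `O=[C:6]=[C:1](F)F`, drops to a single bond, and C2-C3, drawn triple in `[CH:3]#[C:2]C(=O)N(C)C`, is drawn double in `CN(C)C(=O)[C:2]1=[CH:3][C:1](F)(F)[C:6]1=O`. C1 keeps both fluorines, C6 becomes the ring carbonyl carbon, C2 carries the dimethylamide group and C3 keeps its hydrogen. The product carries a four-membered ring. As drawn, from left to right, this step is a [2+2] cycloaddition of a ketene with an alkyne to a cyclobutenone.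

How high is the saddle point above the separated molecules, and how far does that figure move with the kind of energy, with the method and with the medium? As a convention, unless the sentence names something else, read every energy as electronic energy at ωB97M-V/def2-TZVP on geometries from B3LYP-D3(BJ)/def2-SVP in the gas phase and every barrier as measured from the separated molecules. On that footing the calculation arrives at a 9.5 kcal/mol barrier above the separated molecules, in electronic energy at ωB97M-V/def2-TZVP//B3LYP-D3(BJ)/def2-SVP in the gas phase.

The kind of energy is the first thing to vary. Zero-point energy enters with a 9.9 kcal/mol barrier above the separated molecules, in electronic energy with zero-point energy at ωB97M-V/def2-TZVP//B3LYP-D3(BJ)/def2-SVP in the gas phase. The enthalpy of activation is the difference in enthalpy between the saddle point and the separated molecules, and it carries their thermal energy on top of the zero-point term. Thermal terms bring a 9.6 kcal/mol barrier above the separated molecules, in enthalpy at ωB97M-V/def2-TZVP//B3LYP-D3(BJ)/def2-SVP in the gas phase. Free energy comes next, with a 21.8 kcal/mol barrier above the separated molecules, in free energy (harmonic, 1 atm) at ωB97M-V/def2-TZVP//B3LYP-D3(BJ)/def2-SVP in the gas phase. The treatment of the low modes then brings a 22.8 kcal/mol barrier above the separated molecules, in free energy (low modes after Grimme, 1 atm) at ωB97M-V/def2-TZVP//B3LYP-D3(BJ)/def2-SVP in the gas phase. The standard state is the last choice of this kind. Harmonic modes at the other standard state give a 19.9 kcal/mol barrier above the separated molecules, in free energy (harmonic, 1 M) at ωB97M-V/def2-TZVP//B3LYP-D3(BJ)/def2-SVP in the gas phase. The series closes with a 20.9 kcal/mol barrier above the separated molecules, in free energy (low modes after Grimme, 1 M) at ωB97M-V/def2-TZVP//B3LYP-D3(BJ)/def2-SVP in the gas phase.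

Now the geometries stay and the method of the energy changes. On the geometries optimised at B3LYP-D3(BJ)/def2-SVP, the saddle point's and those of the minima on both sides, the barrier in electronic energy above the separated molecules in the gas phase comes to 4.6 kcal/mol at B3LYP-D3(BJ)/def2-SVP, 4.5 kcal/mol at PBE0-D3(BJ)/def2-TZVP, 8.3 kcal/mol at ωB97X-D/def2-SVP, 10.7 kcal/mol at ωB97X-D/def2-TZVP and 9.5 kcal/mol at ωB97M-V/def2-TZVP. Shift by shift, from B3LYP-D3(BJ)/def2-SVP to PBE0-D3(BJ)/def2-TZVP//B3LYP-D3(BJ)/def2-SVP the barrier, counted from the separated molecules, moves by 0.1 kcal/mol: the two values count as about the same; both barriers are in electronic energy in the gas phase. Likewise, from B3LYP-D3(BJ)/def2-SVP to ωB97X-D/def2-SVP//B3LYP-D3(BJ)/def2-SVP the barrier, counted from the separated molecules, rises by 3.7 kcal/mol; both barriers are in electronic energy in the gas phase. Then, from B3LYP-D3(BJ)/def2-SVP to ωB97X-D/def2-TZVP//B3LYP-D3(BJ)/def2-SVP the barrier, counted from the separated molecules, rises by 6.1 kcal/mol; both barriers are in electronic energy in the gas phase.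

The last variable is the medium. Toluene comes first: the barrier, counted from the separated molecules, moves by 0.3 kcal/mol on the way from the gas phase into a conductor-like polarizable continuum model of toluene, at B3LYP-D3(BJ)/def2-SVP, in electronic energy: the two values count as about the same. For toluene again, the barrier, counted from the separated molecules, moves by 0.8 kcal/mol on the way from the gas phase into the SMD (solvation model based on density) continuum model of toluene, at B3LYP-D3(BJ)/def2-SVP, in electronic energy: the two values count as about the same. For acetonitrile, the barrier, counted from the separated molecules, moves by 0.5 kcal/mol on the way from the gas phase into a conductor-like polarizable continuum model of acetonitrile, at B3LYP-D3(BJ)/def2-SVP, in electronic energy: the two values count as about the same. Again for acetonitrile, the barrier, counted from the separated molecules, falls by 1.4 kcal/mol on the way from the gas phase into the SMD (solvation model based on density) continuum model of acetonitrile, at B3LYP-D3(BJ)/def2-SVP, in electronic energy.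

Where does the step lead? The path shows a -67.8 kcal/mol reaction energy between the minima at the two ends of the path, in electronic energy at B3LYP-D3(BJ)/def2-SVP in the gas phase. It also shows a -68.5 kcal/mol reaction energy between the minima at the two ends of the path, in electronic energy at ωB97M-V/def2-TZVP//B3LYP-D3(BJ)/def2-SVP in the gas phase.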